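I start with the drawing. Here is the step: `C/[C:5]([CH3:8])=[CH:6]/[N-:2][N+:7]#[C:3]c1ccco1>>C[C:5](=[CH2:8])/[CH:6]=[N:2]\[N:7]=[CH:3]\c1ccco1`. C3 carries the furan ring and is triply bonded to N7. N7 bears the formal positive charge, and N2 bears the negative one. N2 is bonded to C6, and C6 is double-bonded to C5. C5 carries two methyl groups. C8 is one of them, and H8 sits on it.

Now I count the drawn changes. One bond forms, H8-C3, and one breaks, H8-C8. Six atoms lie along the chain from C8 to C3, and H8 has to travel from one end to the other. The multiple bonds move as well. C8-C5 rises to a double bond, C6-N2 rises to a double bond, C5-C6 drops to a single bond, and C3-N7 drops to a double bond.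

As drawn, from left to right, this step is a [1,6] shift of hydrogen from a methyl group, cis to the dipole on the far carbon of the vinyl group, to the nitrile carbon of an N-vinyl nitrile imine, giving an azine. This shift is one of two rival steps of this nitrile imine, and this calculation does not show it to beat the other, ring closure to a 4H-pyrazole.

I have my questions. Where does H8 stand at the saddle point? How far has each bond come? How high is the climb, and where does the step end?

I take the geometry next. The optimised saddle point has a single imaginary frequency of 1272i cm-1. I begin from an H8-C8 distance of 1.11 Å at the reactant end of the path. H8 in transit gives lengths of 1.37 Å for H8-C3 and 1.35 Å for H8-C8 at the transition state. The finish is an H8-C3 distance of 1.10 Å at the product end of the path.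

Now I need bond orders. Charges are IAO charges and bond orders are Wiberg bond orders in the IAO basis, at B3LYP-D3(BJ)/def2-SVP. H8-C3 has made 47% of its change in bond order at the transition state, and H8-C8 has made 49% of its change in bond order. At the transition state, H8-C8 and H8-C3 are about equally far along. Does the chain reorganise along with H8? The calculation has C8-C5 with a bond order of 1.27 at the transition state and C6-N2 with a bond order of 1.32. Where on the path am I? The saddle point is central, and the path has a single stage.

Now the height. What follows is electronic energy with zero-point energy at ωB97X-D/def2-TZVP on geometries from B3LYP-D3(BJ)/def2-SVP in the gas phase, with each barrier counted from the reactant at its lowest located minimum, wherever nothing else is named. The step faces a 24.5 kcal/mol barrier above the reactant at its lowest located minimum, in electronic energy with zero-point energy at ωB97X-D/def2-TZVP//B3LYP-D3(BJ)/def2-SVP in the gas phase. It ends with a reaction energy that comes to -21.3 kcal/mol between the reactant and the product, each at its lowest located minimum, in electronic energy with zero-point energy at ωB97X-D/def2-TZVP//B3LYP-D3(BJ)/def2-SVP in the gas phase.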